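Look at the groups first, and you will see this in the drawing: in `[H]/N=[C:9](\C)[NH2:5].C[C:3]1=[CH:8]C1>>[H]/N=[C:9](\C)[CH:8]1C[C:3]1(C)[NH2:5]` C9 carries a methyl group, an imine nitrogen and the amino nitrogen N5, while C3 carries a methyl group and sits in a three-membered ring, with its double bond running to C8.

A class here gathers steps in which the same bonds change; in this step a carbon-carbon bond forms, a carbon-nitrogen bond forms, a carbon-nitrogen bond breaks and a carbon-carbon double bond becomes a single bond; its fellow members are steps that start from two molecules, from a public data set, recomputed here. Of a structure only the changing bonds, and which of them have an atom in common, decide on membership; 10 non-hydrogen atoms is the largest member's size.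

What are these two molecules? One partner is acetamidine, with C9 as its central carbon and one hydrogen on the imine nitrogen. The other is methylcyclopropene, where C8 bears one hydrogen and a methylene carbon bridges C3 and C8. Which atoms meet? The new carbon-carbon link joins the ring to the amidine carbon: C8-C9 forms. The amino nitrogen N5 changes its carbon: C9-N5 breaks and C3-N5 forms. The ring double bond is given up: C3-C8 drops to a single bond. At the saddle point, you have C3, C8, C9 and N5 as a ring of four atoms. And the product? You now hold a saturated cyclopropane ring, with C3 bearing the methyl group and the amino group, and C8 bearing C9 beside its hydrogen; C9 now bears C8 where N5 stood.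

Barriers from the separated molecules, in electronic energy, in the gas phase, on geometries optimised at B3LYP-D3(BJ)/def2-SVP. This step's barrier reads 40.6 kcal/mol at M06-2X/def2-TZVP and 39.2 kcal/mol at ωB97M-V/def2-TZVP, a move by -1.4 kcal/mol. Of its class 217 steps are computed alike: for them that move has a median of -0.9 kcal/mol, and eight of ten lie between -2.0 kcal/mol and +0.2 kcal/mol: this step lies inside that span. The class's median move, -0.9 kcal/mol, is smaller than the allowance, so it is the allowance that counts; for a next step of this class computed alike, add the class's median to its barrier at M06-2X/def2-TZVP and allow 1.1 kcal/mol either way for the barrier at ωB97M-V/def2-TZVP: eight of ten or more of the counted steps lay inside. With nothing added this step's barriers at M06-2X/def2-TZVP and at ωB97M-V/def2-TZVP lie 1.4 kcal/mol apart; the class's median added gives a sum of 39.7 kcal/mol, 0.5 kcal/mol away: within the allowance. This step belongs to the 217 steps counted.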